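Let's begin with what we can read off the board: `CC[CH:2]=[C:9]=O.Fc1cc(F)cc([CH:5]=[O:3])c1>>CC[C@H:2]1[C:9](=O)[O:3][C@@H:5]1c1cc(F)cc(F)c1`. One molecule is `CC[CH:2]=[C:9]=O`, where C2 carries an ethyl group and a hydrogen and is doubly bonded to C9, and C9 is doubly bonded to an oxygen. The other is `[O:3]=[CH:5]c1cc(F)cc(F)c1`, where C5 carries a hydrogen and a phenyl ring with two fluorine atoms on it, and is doubly bonded to O3.

The product as drawn has a four-membered ring with a carbonyl group in it. Two bonds form, C2-C5 and C9-O3. C2-C9 drops to a single bond, and C5-O3 drops to a single bond. The ethyl group stays on C2, and the fluorinated ring stays on C5.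

We take the saddle point and the minima on both sides as optimised at B3LYP-D3(BJ)/def2-SVP in the gas phase, and every other level is a single point on those geometries. How high does the saddle point stand above the separated molecules? And how far does that number differ from level to level? One convention for the board: what follows is electronic energy at B3LYP-D3(BJ)/def2-SVP in the gas phase wherever nothing else is named, with each barrier counted from the separated molecules.

We begin with the level that differs in its basis set alone. In the calculation, set against B3LYP-D3(BJ)/def2-SVP, B3LYP-D3(BJ)/6-31G(d)//B3LYP-D3(BJ)/def2-SVP moves the barrier, counted from the separated molecules, by 0.6 kcal/mol, which counts as about the same, both in electronic energy in the gas phase. Next on the board stands the level with another functional and another basis set. Here the calculation finds that, set against B3LYP-D3(BJ)/def2-SVP, M06-2X/def2-TZVP//B3LYP-D3(BJ)/def2-SVP raises the barrier, counted from the separated molecules, by 7.0 kcal/mol, both in electronic energy in the gas phase.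

And the barriers themselves? As computed, with the saddle point and the minima on both sides kept as optimised at B3LYP-D3(BJ)/def2-SVP, the barrier in electronic energy above the separated molecules in the gas phase comes to 16.3 kcal/mol at B3LYP-D3(BJ)/def2-SVP, 15.7 kcal/mol at B3LYP-D3(BJ)/6-31G(d) and 23.3 kcal/mol at M06-2X/def2-TZVP.

Now the two sides of the step, the separate reactants and the product with its new ring. The calculation gives a reaction energy of -30.8 kcal/mol in electronic energy between the separate, relaxed molecules of the two sides at B3LYP-D3(BJ)/def2-SVP in the gas phase. Next on the board comes a reaction energy of -31.5 kcal/mol in electronic energy between the separate, relaxed molecules of the two sides at B3LYP-D3(BJ)/6-31G(d)//B3LYP-D3(BJ)/def2-SVP in the gas phase. The last entry is a reaction energy of -30.5 kcal/mol in electronic energy between the separate, relaxed molecules of the two sides at M06-2X/def2-TZVP//B3LYP-D3(BJ)/def2-SVP in the gas phase.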